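`C/[CH:7]=[C:6](/O)[CH:1]=O`

Reading the drawing, atom by atom. C1 is an aldehyde carbon, bearing its doubly bonded oxygen and H1. C6, next to it, carries a hydroxyl group and is joined by a double bond to C7. C7 carries a methyl group and one hydrogen of its own. The step, as drawn: `C/[CH:7]=[C:6](/O)[CH:1]=O>>C[CH2:7][C:6](O)=[C:1]=O`. A carbon-hydrogen bond forms, a carbon-hydrogen bond breaks, a carbon-carbon single bond becomes a double bond and a carbon-carbon double bond becomes a single bond: this pattern the step shares with the other members of its class, steps that start from one molecule, all from a public data set, all recomputed alike. Membership goes by the changing bonds and by which of them share an atom, not by what else the molecule bears; the largest member has 8 non-hydrogen atoms. The reactant is an enol and an aldehyde at once: a four-carbon enal with the hydroxyl group on the alkene carbon beside the aldehyde carbon. H1 is the atom that travels, from C1 across C6 to C7. C1-H1 breaks and C7-H1 forms. C6-C1, drawn single in the reactant, rises to a double bond, and C6-C7, drawn double, drops to a single bond. At the saddle point C1, C6, C7 and H1 form a ring of four atoms. New in the product is a ketene unit: C1 has lost its hydrogen and bears two double bonds, one to C6 and one to oxygen, while C7 is now a methylene carbon holding H1 between the methyl group and C6. Barriers from the minimum at the reactant end of the path, in electronic energy, in the gas phase, on geometries optimised at B3LYP-D3(BJ)/def2-SVP. 74.4 kcal/mol at B3LYP-D3(BJ)/def2-SVP, 76.5 kcal/mol at ωB97M-V/def2-TZVP: this step's barrier moves by +2.1 kcal/mol between the two. Eight of ten of the 194 steps of its class computed alike show a move between +1.6 kcal/mol and +4.5 kcal/mol, with a median of +2.6 kcal/mol: this step lies inside that span. Take the barrier at B3LYP-D3(BJ)/def2-SVP of a next step computed alike and add the median of its class; the barrier at ωB97M-V/def2-TZVP should lie within 1.9 kcal/mol of that: the sum lay that near in eight of ten or more of the steps counted. This step's own barriers, 74.4 kcal/mol at B3LYP-D3(BJ)/def2-SVP and 76.5 kcal/mol at ωB97M-V/def2-TZVP, differ by 2.1 kcal/mol; with the median added the sum reads 77.0 kcal/mol and misses by 0.5 kcal/mol: within the allowance. This step is one of the 194 steps counted.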